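What did the forecaster have in front of it, and what was withheld? It had the two drawn structures, `[CH2:6]=[CH:10][CH2:9][O:5][c:2]1[cH:7][cH:4][cH:11]c(C2CC2)c1` and `[CH2:9]=[CH:10][CH2:6][C@H:7]1[CH:4]=[CH:11]C(C2CC2)=C[C:2]1=[O:5]`, the list of bonds that change, the boat shape of the path and the method; it had no number from the calculation. The drawings themselves say a good deal. An allyl group hangs on the ether oxygen O5, which sits on ring carbon C2. Next to C2 stands C7, a ring carbon with one hydrogen. In the product C7 carries the allyl chain through C6, so C7-C6 forms, and O5-C9 breaks. C2-O5 rises to a double bond. Within the allyl chain C9-C10 rises to a double bond and C10-C6 drops to a single bond. The cyclopropyl group stays where it was, on the ring carbon next to C11.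

How high would the climb be? The forecaster reasoned that the benzene ring gives up its special stabilisation on the way to the dienone, so the barrier should exceed that of an open-chain shift of the same kind. It expected the boat arrangement to cost extra through eclipsing and poorer overlap. The forecaster thought the cyclopropyl group would take a small amount off, since it judged the group a mild donor at a remote position.

How long would the two partial bonds be? The forecaster pictured a saddle point of dissociative character, in which the breaking carbon-oxygen bond should be considerably stretched. It reasoned that the new carbon-carbon bond would still be long because the ring carbon should remain close to planar.

Where on the path would the saddle point lie? The forecaster judged making and breaking to be about equally far along, and it concluded that the transition state would be central.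

Geometry is the thing to check at the start. The breaking bond begins with O5-C9 at 1.42 Å at the reactant end of the path, and the optimised saddle point has O5-C9 at 2.19 Å at the transition state. For this distance, the forecast of 2.20 Å for O5-C9 was 0.01 Å too long, which counts as a hit. The other end of the allyl chain is the next question. There the structure shows C7-C6 at 2.27 Å, on its way to C7-C6 at 1.56 Å at the product end of the path. The blind forecast of 2.25 Å for C7-C6 at the transition state was 0.02 Å too short, which counts as a hit.

Lengths alone do not say how much bonding is present. A convention is needed: by bond order is meant the Wiberg bond order in the IAO basis, by charge the IAO charge, at B3LYP-D3(BJ)/def2-SVP. With it the saddle point carries a bond order of 0.26 for O5-C9 at the transition state and a bond order of 0.34 for C7-C6. Expressed as progress, O5-C9 has covered 73% of the way to its product bond order, while C7-C6 has covered 36% of the way to its product bond order. By this measure breaking runs ahead of making, against the forecaster's guess that the two would be about equally far along. What does that give for the pair? In the calculation on average the two forming and breaking bonds stand at 54% of their change in bond order. On the position along the path, the blind forecast that the transition state would be central holds: this is a central transition state.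

The energy remains, and an energy needs its frame stated: unless something else is named, an energy here is an electronic energy with zero-point energy at PBE0-D3(BJ)/def2-TZVP on geometries from B3LYP-D3(BJ)/def2-SVP in the gas phase, and a barrier is counted from the minimum at the reactant end of the path. The rearrangement ends with an 8.7 kcal/mol reaction energy in electronic energy with zero-point energy between the minima at the two ends of the path at PBE0-D3(BJ)/def2-TZVP//B3LYP-D3(BJ)/def2-SVP in the gas phase. The climb to the boat saddle point comes out as a barrier of 37.4 kcal/mol in electronic energy with zero-point energy above the minimum at the reactant end of the path at PBE0-D3(BJ)/def2-TZVP//B3LYP-D3(BJ)/def2-SVP in the gas phase. Against that figure, the blind forecast of 36.0 kcal/mol for the barrier in electronic energy with zero-point energy above the minimum at the reactant end of the path at PBE0-D3(BJ)/def2-TZVP//B3LYP-D3(BJ)/def2-SVP in the gas phase was 1.4 kcal/mol too low, which counts as a hit.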